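The drawn structure is `Nc1nccn2c1c(-c1ccc3ccc(-c4ccccc4)nc3c1F)n[c:1]2[C@@H:3]1[CH2:5][CH2:6][C@@H:7]([CH2:2]O)[CH2:4][CH2:8]1`. The structures and energies rest on a neural network potential, OrbMol v2. At the far end, a phenyl ring sits on the nitrogen-bearing ring of a quinoline. The carbocyclic ring of that quinoline carries fluorine on the carbon beside the ring fusion, and the neighbouring carbon binds the fused aromatic core. This core joins a five-membered ring to a six-membered ring through a shared nitrogen, and the six-membered ring holds an amino group. In the five-membered ring, C1 stands between ring nitrogens and bonds to C3 of a saturated six-membered carbon ring. This single bond is the only link between the aromatic portion and the saturated ring. No bond forms or breaks: this is a cyclohexane ring moving out of its chair. The ring runs C3-C8-C4-C7-C6-C5 and closes back on C3. C7 lies across the ring from C3 and carries C2, a methylene group bearing a hydroxyl group. C3 and C7 are drawn as stereocentres, each with a hydrogen, while C4, C5, C6 and C8 are methylene carbons. Between C3 and C7, the ring offers the paths through C8-C4 and through C5-C6. The drawing leaves several questions open. Do C1 and C2 stand axial or equatorial in the chair? What form does the ring reach, and how far does its pucker change on the way? What does the passage cost, and where does the second minimum lie? How do these energies read once thermal terms enter? C1 on C3 is equatorial and C2 on C7 is equatorial in the starting chair. A chair stands at the start and a boat-like form at the end. The ring's puckering amplitude moves from 0.57 Å through 0.58 Å in the transition state to 0.72 Å. The zero is the starting minimum, in gas-phase electronic energy, if nothing else is said. The passage from the chair crosses a 9.5 kcal/mol barrier in electronic energy. The path was traced from a single initial conformer. The second minimum sits 7.9 kcal/mol above the first in electronic energy. The boat-like form faces a barrier of 1.6 kcal/mol in electronic energy for the way back. The potential aims to copy ωB97M-V with def2-TZVPD. Vibrational and thermal terms give 9.9 kcal/mol as the free energy of activation at 298 K (low modes treated after Grimme). In free energy at 298 K, end minus start is 8.3 kcal/mol. The step ends short of the opposite chair, which was not computed.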